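Let us begin with what the forecaster could see: the two structures and the bonds that change, with no number from the calculation anywhere in view. We put the step on the board as drawn: `N#CC[N:9]=[N+:6]=[N-:2].C1C[CH:5]=[C:1](C2OCCO2)C1>>N#CC[N:9]1[N:6]=[N:2][C@:1]2(C3OCCO3)CCC[C@H:5]12`. The step drawn here, read from left to right, is a 1,3-dipolar cycloaddition of an azide to an alkene. Partner A is `N#CC[N:9]=[N+:6]=[N-:2]`, which bears N2, N6 and N9, and partner B is `[CH:5]1=[C:1](C2OCCO2)CCC1`, which bears C1 and C5.

Reading the drawing, we see that N9 carries the cyanomethyl group and N2 is the open end of the chain of three nitrogens. In partner B, the double bond C5-C1 lies in a five-membered carbon ring. C5 bears one hydrogen, and C1 bears a second five-membered ring with two oxygens in it, the acetal. Two bonds form, N9-C5 and N2-C1. C5-C1 drops to a single bond, and so does N9-N6. A new five-membered ring of N9, N6, N2, C1 and C5 closes, fused to the carbon ring.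

The forecaster judged the acetal to be neither a strong donor nor a strong acceptor, and it pictured the alkene as an ordinary olefin with alkyl groups. It reasoned that the main interaction would run from the filled orbital of the alkene, largest at C5, into the acceptor orbital of the azide, which it mistakenly took to be largest at N9, though in an azide that orbital is largest at the terminal nitrogen, here N2. The forecaster expected N9-C5 to be the shorter of the two new bonds at the transition state, and it expected N2-C1 to stay longer on its way to a carbon bearing the acetal and two ring carbons. The forecaster argued that an unactivated alkene would react slowly with an azide, and that bringing two molecules together would add to the free energy barrier. The trisubstitution and the acetal near C1 should raise that barrier further. The forecaster concluded that the transition state would be central overall.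

Now we turn to the calculation and fix our terms: the setting, unless another is named: free energy (low modes after Grimme, 1 M), ωB97M-V/def2-TZVP//B3LYP-D3(BJ)/def2-SVP, the gas phase, with a barrier measured from the separated molecules. The saddle point has a single imaginary frequency of 338i cm-1, and the path has a single stage.

How high is the climb? The calculation arrives at a 28.9 kcal/mol barrier at ωB97M-V/def2-TZVP//B3LYP-D3(BJ)/def2-SVP in the gas phase, in free energy (low modes after Grimme, 1 M), above the separated molecules. The blind forecast of 34.0 kcal/mol for the barrier in free energy (low modes after Grimme, 1 M) above the separated molecules at ωB97M-V/def2-TZVP//B3LYP-D3(BJ)/def2-SVP in the gas phase lies 5.1 kcal/mol over the calculated value. On the far side of the saddle point we write down a -22.6 kcal/mol reaction energy at ωB97M-V/def2-TZVP//B3LYP-D3(BJ)/def2-SVP in the gas phase, in free energy (low modes after Grimme, 1 M), between the separate, relaxed molecules of the two sides.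

Let us look at the two new bonds one at a time. The optimised structure has an N9-C5 distance of 2.24 Å at the transition state. The forecast of 2.10 Å for N9-C5 is 0.14 Å shorter than the calculated value and counts as a hit. Its partner comes in with an N2-C1 distance of 2.16 Å. The forecast of 2.35 Å for N2-C1 is 0.19 Å longer than the calculated value. The forecast that N9-C5 would be the shorter of the two new bonds at the transition state does not hold. For scale, the finished ring has an N9-C5 distance of 1.47 Å at the product end of the path and an N2-C1 distance of 1.49 Å.

Next we want the electrons as well as the distances, and here by bond order is meant the Wiberg bond order in the IAO basis, by charge the IAO charge, at B3LYP-D3(BJ)/def2-SVP. The bond order of N9-C5 at the transition state, 0.28, and that of N2-C1, 0.32, are about the same. Among the bonds already present, the saddle point has a C5-C1 bond order of 1.51 at the transition state, an N9-N6 bond order of 1.40 and an N6-N2 bond order of 2.11. Between the two molecules, partner A has taken up 0.10 e of charge at the transition state, and partner B has given up 0.10 e of charge at the transition state.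

How far have the forming bonds come? N9-C5 stands at 29% of its change in bond order at the transition state, and N2-C1 stands at 33% of its change in bond order. On average the two forming bonds stand at 31% of their change in bond order. The blind forecast that the transition state would be central does not hold: the transition state is early.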